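Take the reaction as drawn and read the reacting atoms off it: `C[C@:7]12[C@H](C3CCC3)C[C@H:8]([CH:5]=[N:1]1)[N:9]=[N:6]2>>C[C:7]1=[N:1][CH:5]=[CH:8]C[C@H]1C1CCC1.[N:9]#[N:6]`. The step drawn here, read from left to right, is a retro-Diels-Alder loss of dinitrogen from the bicyclic adduct of an azine and an alkene. What sits at C7? A methyl group, and next to it a ring carbon that bears a cyclobutyl group. And at C8? One hydrogen, and next to it a ring methylene. You are looking at a molecule with C7 and C8 as bridgeheads, joined by three bridges of two atoms each: N1 and C5 with a double bond between them, N6 and N9 with a double bond between them, and the methylene with the cyclobutyl-bearing carbon. Which bonds go? C7-N6 breaks and N9-C8 breaks, and the N6-N9 unit leaves as dinitrogen, in which N6-N9 rises to a triple bond. The other product is a six-membered ring with one nitrogen in it. There C7-N1 rises to a double bond, C8-C5 rises to a double bond, and C5-N1 drops to a single bond. Both barriers are electronic energies in the gas phase, counted from the reactant at its lowest located minimum, on geometries from B3LYP-D3(BJ)/def2-SVP. The barrier of this step: 7.1 kcal/mol at B3LYP-D3(BJ)/def2-SVP; 10.4 kcal/mol at ωB97M-V/def2-TZVP; the move, +3.3 kcal/mol. Among the 376 steps of its class computed alike the median move is +3.3 kcal/mol; between +2.8 kcal/mol and +3.8 kcal/mol lie eight of ten: this step lies inside that span. The rule to carry over to a next step of this class computed alike: barrier at B3LYP-D3(BJ)/def2-SVP plus the class's median gives the barrier at ωB97M-V/def2-TZVP, within 0.5 kcal/mol for eight of ten or more of the steps counted. If nothing is added, this step's barrier at B3LYP-D3(BJ)/def2-SVP is 3.3 kcal/mol off the one at ωB97M-V/def2-TZVP; adding the median gives 10.4 kcal/mol and leaves 0.0 kcal/mol: within the allowance. This step is one of the 376 steps counted.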